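In `[CH2:6]=[N+:3]=[N-:8].C[C:5]#[C:1]C(F)F>>C[C:5]1=[C:1](C(F)F)[CH2:6][N:3]=[N:8]1`, the bonds to be made are C6-C1 and N8-C5; C6-N3 drops to a single bond, and the triple bond C1-C5 becomes a double bond. The step drawn here, read from left to right, is a 1,3-dipolar cycloaddition of a diazo compound to an alkyne.

What are the two molecules? The diazo compound `[CH2:6]=[N+:3]=[N-:8]` is diazomethane: the methylene carbon C6 is double-bonded to N3, which carries the formal positive charge, and N3 is double-bonded to the terminal N8, which carries the formal negative charge. The alkyne `C[C:5]#[C:1]C(F)F` has a methyl group on C5 and a difluoromethyl group on C1.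

What is new in the product? The molecule `C[C:5]1=[C:1](C(F)F)[CH2:6][N:3]=[N:8]1` has a five-membered ring and no formal charges. C5 now bears N8 beside its methyl group, and C1 bears C6 beside its difluoromethyl group.

Barriers from the complex of the two partners, in electronic energy, in the gas phase, on geometries optimised at B3LYP-D3(BJ)/def2-SVP.

At M06-2X/def2-TZVP this step's barrier is 17.2 kcal/mol, at ωB97M-V/def2-TZVP 16.6 kcal/mol: a move by -0.6 kcal/mol. The median move among 54 steps of its class computed alike is -1.5 kcal/mol; eight of ten of those steps lie between -2.1 kcal/mol and -1.1 kcal/mol: this step lies over the upper end of that span. Take what M06-2X/def2-TZVP gives for the barrier of a next step computed alike, add the class's median, and the result estimates the ωB97M-V/def2-TZVP barrier within an allowance of 0.6 kcal/mol: in the class itself that held for eight of ten or more of the steps. By themselves this step's two barriers differ by 0.6 kcal/mol; the sum comes to 15.7 kcal/mol with the median, 0.9 kcal/mol away: outside the allowance; for this one step adding the median widens the miss. None of the 54 steps counted is this step.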